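`O=[C:7]=[CH:9]Cl.O=[C:3]=[CH:8]C(F)(F)F`

A chlorine atom sits on C9 and a trifluoromethyl group sits on C8. Each of these two carbons also bears one hydrogen. C9 is doubly bonded to C7 and C8 is doubly bonded to C3, and C7 and C3 each carry a doubly bonded oxygen, so each partner is a cumulated chain of carbon, carbon and oxygen. The reaction as drawn is `O=[C:7]=[CH:9]Cl.O=[C:3]=[CH:8]C(F)(F)F>>O=[C:7]1[C@@H:9](Cl)[C:3](=O)[C@H:8]1C(F)(F)F`. As drawn, from left to right, this step is a [2+2] cycloaddition of two ketenes to a cyclobutane-1,3-dione. The drawn product is a four-membered ring with its two carbonyl groups on opposite corners. Reading the labels, C9-C3 forms and C7-C8 forms, while C9-C7 drops to a single bond and C8-C3 drops to a single bond.

From the structures alone, the forecaster reasoned that C7 and C3 should be the electrophilic centres and that C9 and C8 should be the nucleophilic ends. The trifluoromethyl group was thought to pull electron density hard through the sigma framework. That pull should make C3 the more electrophilic central carbon and C8 a poor nucleophile. Chlorine would withdraw inductively but could also give some lone-pair density back to C9, which should make C9 the better nucleophilic end. First contact would therefore be C9 reaching for C3, with C7-C8 closing as a lagging event. The forecaster pictured charge building up on the oxygen of the trifluoromethyl ketene and at C7 once the first bond had developed. A single transition state was expected, with the second bond forming on its far side, so that the path would read as two stages passing through one barrier. The forecaster judged this transition state central, with one bond largely made and the other barely begun. The forecaster reasoned that two electron-poor ketenes would weaken the nucleophilic partner and that the developing charge would gain only modest stabilisation, so the barrier should not be low.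

The path itself comes next, and the lengths of C9-C3 and C7-C8 are the things to watch along it. What follows is electronic energy at B3LYP-D3(BJ)/def2-SVP in the gas phase wherever nothing else is named, with each barrier counted from the complex of the two partners. Bond orders are Wiberg bond orders in the IAO basis.

Where does the transition state lie? The transition state lies at 30% of the stretch of the path in which the bonds change. At that saddle the two new ring bonds are what there is to inspect in the molecule: 30% into the stretch of the path in which the bonds change, the electronic energy at B3LYP-D3(BJ)/def2-SVP in the gas phase stands at 18.0 kcal/mol above the complex of the two partners; C9-C3 is 1.82 Å long (bond order 0.54), C7-C8 is 2.65 Å long (0.14). The climb to this point comes out as a barrier in electronic energy above the complex of the two partners at B3LYP-D3(BJ)/def2-SVP in the gas phase that comes to 18.0 kcal/mol. Beside it stands a barrier in electronic energy above the complex of the two partners at ωB97M-V/def2-TZVP//B3LYP-D3(BJ)/def2-SVP in the gas phase that comes to 20.6 kcal/mol. Turning to the height of the saddle, the blind forecast of 24.0 kcal/mol for the barrier in electronic energy above the complex of the two partners at B3LYP-D3(BJ)/def2-SVP in the gas phase came out 6.0 kcal/mol too high.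

Do the two new bonds change together or one after the other? C9-C3 is further along than C7-C8 at the transition state. C9-C3 reaches half of its change at 27% of the stretch of the path in which the bonds change, and C7-C8 reaches half of its change at 57% of that stretch. On the sequence of the two, the blind forecast that C9-C3 would change before C7-C8 along the path holds: along the path C7-C8 lags behind C9-C3. As for the place of the saddle on the path, the forecast that the transition state would be central does not hold: judged by how far the bond changes have come, the transition state is early.

The same two ring bonds are then worth a look where the stretch runs out. 99% into the stretch of the path in which the bonds change, the electronic energy at B3LYP-D3(BJ)/def2-SVP in the gas phase stands at 4.8 kcal/mol below the complex of the two partners; C9-C3 is 1.54 Å long (bond order 0.90), C7-C8 is 1.67 Å long (0.83). At 99% of that stretch the path is not yet at its end: the energy there lies 18.2 kcal/mol above the minimum at the product end of the path. The whole step comes to a -23.0 kcal/mol reaction energy in electronic energy between the minima at the two ends of the path at B3LYP-D3(BJ)/def2-SVP in the gas phase. The blind forecast that the path would run in two stages does not hold: the path runs in one stage.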